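What is the barrier of the step `CC[C:1](=[O:4])/[CH:6]=[C:7](/C)[O:5][C:8](=O)OC(C)C>>CC/[C:1]([O:4][C:8](=O)OC(C)C)=[CH:6]/[C:7](C)=[O:5]`, and how does its number move with the level of theory?

C1 carries an ethyl group and a double bond to O4. C7 carries a methyl group and O5, and C6, with its one hydrogen, links C1 to C7. O5 is also bonded to C8, a carbonyl carbon that bears an isopropoxy group. Comparing the two sides, O4-C8 forms and O5-C8 breaks. C1-C6 rises to a double bond, and C7-O5 rises to a double bond. O4-C1 drops to a single bond, and C6-C7 drops to a single bond.

The step drawn here, read from left to right, is a 1,5-shift of an acyl group between the two oxygens of an enol ester of a 1,3-dicarbonyl compound.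

The forecaster reasoned that C8 would be a reasonably good electrophile. It thought O5 would be a fine leaving group. The forecaster argued that O4 would attack as a neutral carbonyl oxygen with no base or proton shuttle at hand. It reasoned that the transition state would carry considerable charge separation, which the cyclic arrangement should relieve only in part. The forecaster concluded that this separation would push the barrier up. The forecaster judged the two sides to be near-degenerate isomers, each with one ketone and one enol carbonate. It reasoned that an ethyl ketone would be marginally better stabilised than a methyl ketone, so the reaction energy should be slightly uphill.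

Any number needs its convention. The level is ωB97M-V/def2-TZVP//B3LYP-D3(BJ)/def2-SVP in the gas phase and the energies are given in electronic energy, unless something else is named; a barrier is counted from the reactant at its lowest located minimum. For the saddle point of this step, the calculation finds a barrier of 20.3 kcal/mol in electronic energy above the reactant at its lowest located minimum at ωB97M-V/def2-TZVP//B3LYP-D3(BJ)/def2-SVP in the gas phase. The blind forecast of 28.0 kcal/mol for the barrier in electronic energy above the reactant at its lowest located minimum at ωB97M-V/def2-TZVP//B3LYP-D3(BJ)/def2-SVP in the gas phase came out 7.7 kcal/mol too high.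

The answer also depends on the level used for the energy. On the geometries optimised at B3LYP-D3(BJ)/def2-SVP, the saddle point's and those of the minima on both sides, the barrier in electronic energy above the reactant at its lowest located minimum in the gas phase comes to 18.0 kcal/mol at B3LYP-D3(BJ)/def2-SVP, 17.6 kcal/mol at B3LYP-D3(BJ)/6-31G(d), 18.3 kcal/mol at PBE0-D3(BJ)/def2-TZVP, 20.4 kcal/mol at ωB97X-D/6-311+G(d,p) and 20.3 kcal/mol at ωB97M-V/def2-TZVP. Each of these levels can then be set against the level of the geometries. In electronic energy in the gas phase, the change from B3LYP-D3(BJ)/def2-SVP to B3LYP-D3(BJ)/6-31G(d)//B3LYP-D3(BJ)/def2-SVP moves the barrier, counted from the reactant at its lowest located minimum, by 0.4 kcal/mol, which counts as about the same. Next, in electronic energy in the gas phase, the change from B3LYP-D3(BJ)/def2-SVP to PBE0-D3(BJ)/def2-TZVP//B3LYP-D3(BJ)/def2-SVP moves the barrier, counted from the reactant at its lowest located minimum, by 0.3 kcal/mol, which counts as about the same. Finally, in electronic energy in the gas phase, the change from B3LYP-D3(BJ)/def2-SVP to ωB97X-D/6-311+G(d,p)//B3LYP-D3(BJ)/def2-SVP raises the barrier, counted from the reactant at its lowest located minimum, by 2.3 kcal/mol.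

The step leads to the product `CC/C(=C/C(C)=O)OC(=O)OC(C)C`. The path ends with a reaction energy in electronic energy between the minima at the two ends of the path at ωB97M-V/def2-TZVP//B3LYP-D3(BJ)/def2-SVP in the gas phase that comes to 0.3 kcal/mol. The geometry level gives a reaction energy in electronic energy between the minima at the two ends of the path at B3LYP-D3(BJ)/def2-SVP in the gas phase that comes to 0.5 kcal/mol. The two molecules show a reaction energy in electronic energy between the separate, relaxed molecules of the two sides at ωB97M-V/def2-TZVP//B3LYP-D3(BJ)/def2-SVP in the gas phase that comes to 0.4 kcal/mol. The blind forecast of 0.5 kcal/mol for the reaction energy in electronic energy between the separate, relaxed molecules of the two sides at ωB97M-V/def2-TZVP//B3LYP-D3(BJ)/def2-SVP in the gas phase came out 0.1 kcal/mol too high, which counts as a hit.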